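`CO[C:7](=O)[C@@:4]1(C)[CH:8]=[CH:3][C:5](C2CCC2)=[CH:2]1>>CO[C:7](=O)[C@@H:8]1[C:4](C)=[CH:2][C:5](C2CCC2)=[CH:3]1`

`CO[C:7](=O)[C@@:4]1(C)[CH:8]=[CH:3][C:5](c2cc(F)cc(F)c2)=[CH:2]1>>CO[C:7](=O)[C@@H:8]1[C:4](C)=[CH:2][C:5](c2cc(F)cc(F)c2)=[CH:3]1`

Taken from left to right as drawn, the one reaction is a [1,5]-sigmatropic shift of an acyl group around a cyclopentadiene ring and so is the other.

The single change between the two structures is the group on C5: the cyclobutyl member carries a cyclobutyl ring there, the 3,5-difluorophenyl member a 3,5-difluorophenyl ring. On the left-hand side of each reaction stands a five-membered carbon ring whose atoms run C4, C8, C3, C5, C2. C4 is its one saturated atom and bears a methyl group and a methyl ester group, with C7 as the carbonyl carbon of the ester; the ring double bonds are C8-C3 and C5-C2. On the right-hand side stands an isomer built on the same five ring atoms, and there C8 is the saturated atom, bearing its hydrogen and the ester group. In both members the right-hand side has the new bond C7-C8, and C7-C4 is lost. C4-C2 rises to a double bond and C3-C5 rises to a double bond, whereas C8-C3 drops to a single bond and C5-C2 drops to a single bond. On each side the varied group stands on C5, a ring atom that carries two of these changing ring bonds. The ring atoms C2 and C3 lie between C5 and the two atoms that hold C7 on the two sides, C4 on the left and C8 on the right.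

Reactants and products keep the structures optimised at B3LYP-D3(BJ)/def2-SVP, where their harmonic frequencies are computed as well; two reaction energies within 1.0 kcal/mol of each other are too close to call; otherwise the more negative one is named as the lower; either member's reaction energy is a difference between the reactant and the product, each at its lowest located minimum: right-hand side less left-hand side; the level B3LYP-D3(BJ)/def2-SVP and the gas phase are common to the four reaction energies; in the free energies the temperature is 298.15 K and each molecule is an ideal gas at 1 atm. In electronic energy the reaction energy of the cyclobutyl member is -4.4 kcal/mol and that of the 3,5-difluorophenyl member -4.4 kcal/mol, one and the same value to the tenth: no lower member is named. In free energy, -4.7 kcal/mol is computed as the reaction energy of the cyclobutyl member, -3.3 kcal/mol as that of the 3,5-difluorophenyl member: the cyclobutyl member is lower in reaction energy by 1.4 kcal/mol. Subtracting the cyclobutyl member's reaction energy from the 3,5-difluorophenyl member's gives the energy of a formal exchange: the 3,5-difluorophenyl member's reaction forwards, the cyclobutyl member's backwards. From electronic energy to free energy, -0.3 kcal/mol is the shift of the cyclobutyl member's reaction energy and +1.1 kcal/mol that of the 3,5-difluorophenyl member's; the difference reads 0.0 kcal/mol in electronic energy and +1.4 kcal/mol in free energy and so changes by 1.4 kcal/mol. For 126 pairs from 121 reactions of the class, the median sizes are 0.8 kcal/mol for the shift of a reaction energy and 0.4 kcal/mol for the change of a difference; in eight pairs out of ten the change stays at 1.1 kcal/mol or less; of 60 pairs with a lower member in electronic energy, that member is still the lower in free energy in 49, the other one in none, and the call is too close in 11; this pair was itself counted. For a pair of the class that was not counted, estimate the difference in free energy by the one in electronic energy; eight times out of ten the two lie within 1.1 kcal/mol; the lower member stays the lower in 49 of 60 pairs that can be ranked; the 0.4 kcal/mol of a difference compares with 0.8 kcal/mol for a reaction energy on its own: at least double; agreement between the two settings is counted; the accuracy of the harmonic treatment is a separate matter. This pair's own difference changes by 1.4 kcal/mol between the two settings, outside the rule's 1.1 kcal/mol; and a ranking is possible in free energy (the cyclobutyl member lower) but not in electronic energy.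

How often such an estimate holds was counted on some computed cases of the class; for further cases it may hold less often.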